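A: The forecaster could see the structures and which bonds change, and no number from the calculation. The reaction as drawn is `C(c1cc2c(cc1)n(C1CN(c3ncc(Cl)c(OCC)n3)C1)[c:1](=[O:5])[nH:9]2)(F)(F)F.C[OH:2]>>N1(c2ncc(c(n2)OCC)Cl)CC(C1)n1c2c([n:9][c:1]1[OH:5])cc(cc2)C(F)(F)F.C[OH:2]`.

B: What changes between the two sides?

A: O5-H2 and H9-O2 form, while N9-H9 and H2-O2 break. The change drawn is a proton shift from a nitrogen to the oxygen of the carbonyl group beside it, with methanol carrying the proton.

B: How high did the forecaster place the barrier, and on what grounds?

A: The forecaster expected the step to be clearly uphill. It reasoned that the carbonyl form would keep a strong carbon-oxygen double bond. The forecaster also reasoned that the ring would open the outer angles at C1. That should push N9 and O5 apart and stretch the methanol bridge, which should raise the barrier somewhat.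

B: And the trifluoromethyl group?

A: The forecaster judged it too remote to lower the barrier by more than a little. It concluded that the climb would be the uphill cost plus the cost of moving two protons through bent contacts.

B: What look did it give the transition state?

A: It pictured a late transition state because the step should be uphill. The forecaster reasoned that the basic carbonyl oxygen would pull H2 well away from O2. It expected H2 to sit closer to O5 than to O2. It expected H9 between N9 and O2 and slightly nearer oxygen, because a late transition state should favour that transfer.

B: Now the calculation. What stands behind it?

A: Structures and energies are those of the neural network potential OrbMol v2. The potential stands in for ωB97M-V with def2-TZVPD. A small network taught on like steps at the potential's target DFT level adjusted the electronic energies and left the geometries unchanged. The zero is the complex of both partners, with gas-phase electronic energy.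

B: What does the step cost overall?

A: The computation yields a 9.4 kcal/mol reaction energy from the first minimum to the last, with the products together as one complex.

B: And how large is the barrier?

A: This step has a barrier that comes to 18.7 kcal/mol. The blind guess of 25.0 kcal/mol for the barrier came out 6.3 kcal/mol too high. Just one starting conformer and arrangement of the partners was followed.

B: Turn to the geometry. What of the two bonds at the nitrogen and the carbonyl oxygen?

A: The nitrogen side has N9-H9 of length 1.01 Å at the reactant end beside N9-H9 measuring 1.42 Å in the transition state. The carbonyl side has O5-H2 at 1.34 Å in the transition structure beside O5-H2 measuring 1.00 Å in the path's last minimum.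

B: How far have the bonds changed at the transition state?

A: Wiberg bond orders are those of GFN2-xTB. The optimised structure shows a bond order of 0.27 for N9-H9 at the saddle and a bond order of 0.29 for O5-H2. Around C1 it has a bond order of 1.34 for C1-N9 and a bond order of 1.35 for C1-O5. At O2 it has a bond order of 0.54 for H2-O2 and a bond order of 0.58 for H9-O2.

B: Now the lengths at the methanol oxygen, with the proton that methanol gives up.

A: At that oxygen one finds an H2-O2 length of 0.97 Å at the start of the path and then H2-O2 at 1.12 Å in the transition state. The forecast of 1.30 Å for H2-O2 was 0.18 Å too long. The guess that H2 would sit closer to O5 than to O2 did not hold.

B: And the proton that methanol receives?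

A: Here one finds H9-O2 of length 0.98 Å at the product end of the path beside H9-O2 of length 1.12 Å at the transition state. The forecast of 1.22 Å for H9-O2 ended up 0.10 Å too long. Electronic energies hold no zero-point energy, while a hydrogen moves in this step.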